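The step as drawn: `c1cc(OCCCNc2c(N=O)[c:1](nc(n2)N)[O-:5])ccc1Cl.[CH2:8](C=C)[Br:6]>>n1c(nc(NCCCOc2ccc(Cl)cc2)c([c:1]1[O:5][CH2:8]C=C)N=O)N.[Br-:6]`. What sits at the reacting atoms? In the substrate, O5 carries the formal negative charge and is bonded to C1, a ring carbon. One neighbour of C1 is a ring nitrogen; the other is the ring carbon bearing the nitroso group. In the allyl bromide, C8 is a methylene carbon that holds Br6 and is joined to the vinyl group. Between the two sides, O5-C8 forms and C8-Br6 breaks, and the bromine appears as bromide. The step is an SN2 attack on an alkyl halide by an aryloxide.

These drawings give no height. How high is the barrier of this step? What kind of energy does the figure belong to, and what does it take as its zero? A sceptic asks for the convention before any figure, and here gas-phase electronic energy is meant, measured from the isolated molecules, save where noted. The neural network potential OrbMol v2 produced both geometries and energies. In the calculation, the step comes with a 4.2 kcal/mol barrier, in electronic energy, above the isolated molecules. The path was followed from one initial conformer.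

What happens to that figure once vibrations and the standard state enter? The answer depends on how soft vibrations are handled. The treatment after Grimme gives each vibration an entropy between that of a harmonic oscillator and that of a free rotor, closer to the rotor the softer the vibration, while zero-point energy and enthalpy stay harmonic. With that treatment, in free energy (low modes after Grimme, 1 atm and 298 K), the barrier from the separate molecules stands 13.2 kcal/mol above its value in electronic energy. What, then, is the height in free energy? The step has a 17.4 kcal/mol barrier, in free energy, above the separate molecules.

One question is left: what is the proper zero? Two partners offer two candidates, the molecules apart or the pair that they form on the reactant side. How far apart do the candidates lie? Here, from the complex of both partners the electronic barrier is 13.7 kcal/mol higher than from the separate molecules. Taken that way, the step comes to a 17.9 kcal/mol barrier, in electronic energy, above the complex of both partners. The free-energy figure on that same zero is a 17.3 kcal/mol barrier, in free energy, above the complex of both partners. The potential imitates ωB97M-V with def2-TZVPD.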